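`C/[N+:8]([CH2-:9])=[CH:7]\C.C1COC(C[C:3]#[CH:1])O1`

The bonds of this step change in a ring of five atoms: C7, N8 and C9 in one partner, C1 and C3 in the other. The reaction as drawn is `C/[N+:8]([CH2-:9])=[CH:7]\C.C1COC(C[C:3]#[CH:1])O1>>C[N:8]1[CH2:9][C:3](CC2OCCO2)=[CH:1][C@H:7]1C`. As drawn, from left to right, this step is a 1,3-dipolar cycloaddition of an azomethine ylide to an alkyne.

Take the left side atom by atom. In `[CH2-:9]/[N+:8](C)=[CH:7]/C`, N8 carries a positive formal charge, a methyl group, a double bond to C7 and a single bond to C9. C7 bears a hydrogen and a methyl group, and C9 is a methylene end with a negative formal charge. In `[CH:1]#[C:3]CC1OCCO1`, C1 is the terminal carbon of a triple bond to C3, and C3 carries a methylene group that leads on to a ring with two oxygen atoms. The drawing changes no bond in that ring.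

On the right, `C[C@@H:7]1[CH:1]=[C:3](CC2OCCO2)[CH2:9][N:8]1C` holds no formal charges. Two bonds form, C7-C1 and C9-C3, and N8 now stands in a ring with C9, C3, C1 and C7. C7-N8 drops to a single bond. C1-C3, triple on the left, is drawn double on the right, so C3 keeps the side chain and C1 keeps its hydrogen. C7 is a stereocentre in the drawn product.

The drawing leaves open what the path does between these two sides. For all that follows, energies are given in electronic energy at B3LYP-D3(BJ)/def2-SVP in the gas phase and a barrier is counted from the complex of the two partners, unless something else is named. Where bonds are compared, by bond order is meant the Wiberg bond order in the IAO basis, by charge the IAO charge.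

How high is the barrier of this step? The climb comes to a 6.1 kcal/mol barrier at B3LYP-D3(BJ)/def2-SVP in the gas phase, in electronic energy, above the complex of the two partners. Beside it stands a 6.5 kcal/mol barrier at ωB97M-V/def2-TZVP//B3LYP-D3(BJ)/def2-SVP in the gas phase, in electronic energy, above the complex of the two partners.

Where on the way does the transition state lie? The transition state comes at 30% of the stretch of the path in which the bonds change.

How far have the bond changes come there? Judged by how far the bond changes have come at the transition state, 18% on average (under 40% early, over 60% late), the transition state is early; the per cent of the stretch says where it lies on the way, which is another measure.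

The pairs to look at are C7 with C1 and C9 with C3. At 30% of the stretch of the path in which the bonds change, the electronic energy at B3LYP-D3(BJ)/def2-SVP in the gas phase is 6.1 kcal/mol above the complex of the two partners, with C7-C1 at 2.47 Å (bond order 0.19), C9-C3 at 2.64 Å (0.17).

The same four atoms, C7, C1, C9 and C3, are the ones to read again at a second point. At 98% of that stretch the energy is -58.2 kcal/mol, with C7-C1 at 1.64 Å (bond order 0.94), C9-C3 at 1.68 Å (0.92). The path goes on beyond the point at 98% of that stretch: the energy there is still 15.3 kcal/mol above the minimum at the product end of the path. The step has a reaction energy of -73.5 kcal/mol at B3LYP-D3(BJ)/def2-SVP in the gas phase, in electronic energy, between the minima at the two ends of the path.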